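`CS[C:9]1=[CH:4][C@:3]2(c3ccccc3)[CH:1]=[CH:2][C@H:6]1[C:10](=O)[O:11]2`

A phenyl group sits on C3 and a methylthio group on C9 in the step as drawn: `CS[C:9]1=[CH:4][C@:3]2(c3ccccc3)[CH:1]=[CH:2][C@H:6]1[C:10](=O)[O:11]2>>O=[C:10]=[O:11].CS[c:9]1[cH:6][cH:2][cH:1][c:3](-c2ccccc2)[cH:4]1`.

The step drawn here, read from left to right, is a retro-Diels-Alder loss of carbon dioxide from the bicyclic adduct of a 2-pyrone and an alkyne.

The left side is one molecule, a bicycle with C3 and C6 as its bridgeheads. Three bridges of two atoms each join these carbons: C4 and C9, linked by a double bond; C1 and C2, linked by another double bond; and C10 and O11, the ester bridge, in which C10 also carries a carbonyl oxygen. C3 has no hydrogen: its four partners are O11, C1, C4 and the phenyl ring. C6 carries one hydrogen, and its carbon partners are C2, C9 and C10. The sulfur therefore stands one atom away from the reacting carbon C6, on the alkene carbon C9, while C4, with its one hydrogen, lies next to the reacting carbon C3.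

The right side is two molecules. One is carbon dioxide, made up of C10, O11 and the carbonyl oxygen. The other is a benzene ring of the six carbons C1, C2, C3, C4, C6 and C9, with its two groups meta to each other across C4. Two bonds break: C6-C10 is lost and C3-O11 is lost. No pair of atoms is newly joined. O11-C10 rises to a double bond. C6-C2, C6-C9, C1-C3 and C3-C4, single on the left, gain double-bond character in the benzene ring, and C2-C1 and C9-C4, double on the left, become ring bonds of that benzene ring.

Both levels are run on one set of geometries, from B3LYP-D3(BJ)/def2-SVP; each reaction energy is taken between the separate, relaxed molecules of the two sides; electronic energies in the gas phase are used throughout.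

This step's reaction energy reads -48.7 kcal/mol at B3LYP-D3(BJ)/def2-SVP and -44.0 kcal/mol at ωB97M-V/def2-TZVP; the shift is +4.7 kcal/mol.

In this class, with 367 steps counted, shifts run from +3.0 kcal/mol to +4.4 kcal/mol in eight cases of ten, with a median of +3.6 kcal/mol; among those counted, this step lies over that span.

For a further step of this class, add 3.6 kcal/mol to its reaction energy at B3LYP-D3(BJ)/def2-SVP to estimate the one at ωB97M-V/def2-TZVP, usually to within 0.8 kcal/mol, as far as that span reaches from the median; such a margin covers the move from one level to the other and says nothing of the error left at the second.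

This step by the rule: -48.7 kcal/mol plus 3.6 kcal/mol comes to -45.1 kcal/mol, against -44.0 kcal/mol at ωB97M-V/def2-TZVP; the difference, 1.1 kcal/mol, is outside the margin.

How often such an estimate holds was counted on some computed cases of the class; for further cases it may hold less often.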